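A carbon-nitrogen double bond sits on a reacting carbon in each of the two molecules here: `[H]/N=[CH:9]/[CH:8]=C.[H]/N=[C:3](\C)[NH2:6]>>[H]/N=[C:3](\C)[CH:8]=C.[H]/N=[CH:9]/[NH2:6]`. Steps of two public data sets, computed anew, with the same pattern of forming, breaking and order-changing bonds between the same elements make up its class. The molecule `[H]/N=[CH:9]/[CH:8]=C` is the imine of acrolein, a chain of three carbons with an imine nitrogen bearing one hydrogen at one end and a methylene end at the other. C9 is the imine carbon: it bears one hydrogen, the doubly bonded nitrogen and C8. C8 is the inner carbon of a vinyl group: it bears one hydrogen and is joined to C9 by a single bond and to the methylene carbon by a double bond. The molecule `[H]/N=[C:3](\C)[NH2:6]` is acetamidine. Its central carbon, C3, carries three groups: a methyl group, a doubly bonded nitrogen with one hydrogen, and an amino group whose nitrogen is N6. C3 thus has a methyl group at the position where C9 has a hydrogen. Neither molecule holds a ring as drawn, and both are neutral.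

C9-C8 breaks, which parts the vinyl group from the imine carbon. C3-N6 breaks, which parts the amino group from C3. C3-C8 forms and N6-C9 forms, so the two groups trade places. No hydrogen changes its atom, and the carbon-nitrogen and carbon-carbon double bonds stay as drawn. At the saddle point, C3, C8, C9 and N6 make a ring of four atoms. In the products, C3 bears the vinyl group, giving `[H]/N=C(\C)C=C`, and C9 bears the amino group, giving formamidine, `[H]/N=C/N`.

On geometries from B3LYP-D3(BJ)/def2-SVP throughout: electronic energies in the gas phase, with barriers from the separated molecules. +1.5 kcal/mol: by so much this step's barrier moves from M06-2X/def2-TZVP, 81.4 kcal/mol, to ωB97M-V/def2-TZVP, 82.9 kcal/mol. In its class, 34 steps computed alike, the same change comes to +1.3 kcal/mol in the median and to between +0.6 kcal/mol and +1.8 kcal/mol in eight of ten: this step lies inside that span. What to allow for on a next step of this class computed alike: 0.7 kcal/mol around the barrier at M06-2X/def2-TZVP with the class's median added, as in eight of ten or more of these steps. For this step the sum is 82.7 kcal/mol and the barrier at ωB97M-V/def2-TZVP 82.9 kcal/mol: 0.2 kcal/mol apart, within the allowance; without the median added the miss is 1.5 kcal/mol; this step is one of the 34 steps counted.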